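`C[C:8]#[N+:5][CH2-:2].C/[CH:1]=[CH:6]/C1OCCO1>>C[C:8]1=[N:5][CH2:2][C@H:1](C)[C@H:6]1C1OCCO1`

`C[C:8]#[N+:5][CH2-:2].C/[CH:1]=[CH:6]/CC#N>>C[C:8]1=[N:5][CH2:2][C@@H:1](C)[C@@H:6]1CC#N`

As drawn, from left to right, either reaction is a 1,3-dipolar cycloaddition of a nitrile ylide to an alkene.

Same in the 1,3-dioxolan-2-yl member and the cyanomethyl member: the ylide, with a methyl group on C8, C8 triply bonded to the positively charged N5, and N5 joined to the negatively charged methylene carbon C2. Same too: the alkene core. C1 and C6 share a double bond drawn trans, and C1 carries a methyl group. Two bonds form in each reaction: C8-C6 and C2-C1. No bond breaks as drawn. C6-C1 drops to a single bond, and the ylide's carbon-nitrogen triple bond is drawn as a double bond in the product. The one change sits on C6, an atom that gains a bond. In the 1,3-dioxolan-2-yl member, C6 carries a five-membered ring with two oxygens, attached through the ring carbon between those oxygens. In the cyanomethyl member, C6 carries a methylene group that ends in a cyano group. Each product is a five-membered ring with one nitrogen and one carbon-nitrogen double bond. Going round that ring: C8, N5, C2, C1, C6. The methyl groups stay on C8 and C1, the varied group stays on C6, and C1 and C6 are stereocentres.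

All barriers here are electronic energies in the gas phase; each structure is the one optimised at B3LYP-D3(BJ)/def2-SVP, whatever the level of its energy; a gap is called only where it is larger than 1.0 kcal/mol; a barrier means, for both members, the height above the separated molecules.

At B3LYP/def2-SVP one finds a barrier of 9.1 kcal/mol for the 1,3-dioxolan-2-yl member and of 11.6 kcal/mol for the cyanomethyl member: the 1,3-dioxolan-2-yl member has the lower barrier, by 2.5 kcal/mol.

The barriers at B3LYP-D3(BJ)/def2-SVP are 2.1 kcal/mol for the 1,3-dioxolan-2-yl member and 3.0 kcal/mol for the cyanomethyl member; with 0.9 kcal/mol between the two, the barriers are too close to call.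

Between B3LYP/def2-SVP and B3LYP-D3(BJ)/def2-SVP the two barriers move by -7.0 kcal/mol (the 1,3-dioxolan-2-yl member) and -8.6 kcal/mol (the cyanomethyl member); the gap between the two, counted as the cyanomethyl member's barrier less the 1,3-dioxolan-2-yl member's, changes from +2.5 kcal/mol to +0.9 kcal/mol, by 1.6 kcal/mol.

For the 128 pairs counted in this class, which 130 reactions make up, the sizes of the moves have these medians: 7.5 kcal/mol for a barrier, 0.5 kcal/mol for a gap; for eight of ten gaps the move is 1.2 kcal/mol or less; where the gap is called at B3LYP/def2-SVP, in 90 pairs, the order holds at B3LYP-D3(BJ)/def2-SVP in 79, turns in none and is too close to call in 11; this pair is among those counted.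

When a further pair of the class is taken up, the gap at B3LYP/def2-SVP stands for the gap at B3LYP-D3(BJ)/def2-SVP, give or take 1.2 kcal/mol in eight cases of ten; a barrier by itself moves by 7.5 kcal/mol in the median, at least twice as far as a gap (0.5 kcal/mol); how true either level is lies outside these numbers.

Here the gap moves by 1.6 kcal/mol, which is beyond the allowance of 1.2 kcal/mol; and the order that is called at B3LYP/def2-SVP cannot be called at B3LYP-D3(BJ)/def2-SVP.

How often such an estimate holds was counted on some computed cases of the class; for further cases it may hold less often.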